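Student: Which bonds change in this step, and what barrier belongs to it?

Tutor: Start with the groups on the reacting atoms, as the drawing has them: `C[N+:3](=[CH2:4])[N-:8]C(=O)C(F)(F)F.C/[CH:9]=[CH:6]\C=O>>C[N:3]1[CH2:4][C@@H:9](C)[C@@H:6](C=O)[N:8]1C(=O)C(F)(F)F`.

As drawn, from left to right, this step is a 1,3-dipolar cycloaddition of an azomethine imine to an alkene.

The azomethine imine `[CH2:4]=[N+:3](C)[N-:8]C(=O)C(F)(F)F` has three atoms in its reacting chain: C4, N3 and N8. C4 is a methylene end, with two hydrogens and a double bond to N3. N3 carries a methyl group and the formal positive charge. N8 is bonded to N3, carries the formal negative charge and bears a trifluoroacetyl group, whose carbonyl carbon stands directly on N8. The alkene `C/[CH:9]=[CH:6]\C=O` has two reacting carbons, C9 and C6, each with one hydrogen. C9 bears a methyl group and C6 bears a formyl group, and these two groups are drawn cis across C9-C6.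

Now pair the ends. The methylene end C4 meets the methyl-bearing C9, and C4-C9 forms. The negatively charged N8 meets the formyl-bearing C6, and N8-C6 forms. C4-N3 drops to a single bond, and C9-C6 drops to a single bond. Both formal charges are gone in the product `C[C@@H:9]1[CH2:4][N:3](C)[N:8](C(=O)C(F)(F)F)[C@@H:6]1C=O`, a five-membered ring of N3, C4, C9, C6 and N8, with C9 and C6 as its two drawn stereocentres.

The level is B3LYP-D3(BJ)/def2-SVP throughout, and the kind of energy is electronic; a solvent model enters by single points alone, on the geometries optimised in the gas phase; as its zero a barrier has the separated molecules.

This step's barrier is 4.0 kcal/mol in the gas phase and 6.9 kcal/mol in a conductor-like polarizable continuum model of acetonitrile: a change of +2.9 kcal/mol.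

With 221 steps of this class counted, the barrier shifts by a median of +3.0 kcal/mol, in eight of ten steps by +1.4 kcal/mol to +5.1 kcal/mol; this step is one of the counted; it lies within that span.

If a further step of this class is in question, its barrier in the gas phase plus 3.0 kcal/mol stands for the one in the conductor-like model of acetonitrile; the margin that goes with the estimate is 2.1 kcal/mol, the span's greatest distance from the median; such a margin leaves the continuum model's own error aside; the margin of this class is larger than half of its median shift (2.1 kcal/mol against 3.0 kcal/mol): in eight of ten counted steps the barrier shifts the same way, by +1.4 kcal/mol at one end and +5.1 kcal/mol at the other.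

This step's barrier by the rule is 4.0 kcal/mol plus 3.0 kcal/mol, which is 7.0 kcal/mol, beside 6.9 kcal/mol computed in the conductor-like model of acetonitrile, a distance of 0.1 kcal/mol, inside the margin; with nothing added the gap would be 2.9 kcal/mol. This step's numbers are for its exo transition state, which lies above the endo one. With the geometries unchanged, a better level, ωB97M-V/def2-TZVP, gives this step a gas-phase barrier of 11.2 kcal/mol.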